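`C/[N+:8]([CH2-:2])=[CH:1]/c1ccccc1.Cl[C:10]#[CH:3]>>C[N:8]1[CH2:2][CH:3]=[C:10](Cl)[C@H:1]1c1ccccc1`

`C/[N+:8]([CH2-:2])=[CH:1]/[C:5](C)=[O:9].Cl[C:10]#[CH:3]>>C[N:8]1[CH2:2][CH:3]=[C:10](Cl)[C@@H:1]1[C:5](C)=[O:9]`

Taken from left to right as drawn, the one reaction is a 1,3-dipolar cycloaddition of an azomethine ylide to an alkyne and so is the other.

Single change between the two: the group on C1, a phenyl ring in the phenyl member, an acetyl group in the acetyl member, bound there through its carbonyl carbon C5, which carries O9. Left-hand side, both members: the azomethine ylide, with a nitrogen N8 that has a positive formal charge and a methyl group, a methylene end C2 with a negative formal charge, and a double bond from N8 to C1. C1 has one hydrogen and the varied group. Beside the ylide stands the alkyne, with a triple bond between C3, which has a hydrogen, and C10, which has the chlorine. Right-hand side, both members: one neutral five-membered ring of N8, C2, C3, C10 and C1. New on this side are two bonds, C1-C10 and C2-C3. Gone are one bond of the triple bond and one bond of the double bond: C10-C3 is drawn double here, C1-N8 single. The formal charges are gone too. On the left-hand side the varied group sits directly on C1, an atom whose bonds change. On the right-hand side it is on C1 again, now a ring atom bonded to N8 and C10.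

Which member has the lower, that is the more negative, reaction energy is said only for differences above 1.0 kcal/mol; one definition serves both members: right-hand side less left-hand side, taken between the separate, relaxed molecules of the two sides; the reaction energies compared are electronic ones, for the gas phase; the same structures, those optimised at B3LYP-D3(BJ)/def2-SVP, are used at both levels. At M06-2X/def2-TZVP the phenyl member shows a reaction energy of -86.8 kcal/mol, the acetyl member one of -71.1 kcal/mol, so that the phenyl member lies 15.7 kcal/mol lower. At ωB97M-V/def2-TZVP, -93.5 kcal/mol is computed as the reaction energy of the phenyl member, -76.2 kcal/mol as that of the acetyl member: a difference of 17.3 kcal/mol, and the phenyl member lies lower. Run the acetyl member's reaction forwards and the phenyl member's backwards, on paper: the energy of that exchange is the acetyl member's reaction energy less the phenyl member's. On going from M06-2X/def2-TZVP to ωB97M-V/def2-TZVP the reaction energy of the phenyl member shifts by -6.7 kcal/mol, the one of the acetyl member by -5.1 kcal/mol: the difference goes from +15.7 kcal/mol to +17.3 kcal/mol, a change of 1.6 kcal/mol. For this class the count runs over 545 pairs, which draw on 374 reactions: one reaction energy shifts by 5.4 kcal/mol and a pair's difference by 0.3 kcal/mol (median sizes); in eight pairs out of ten the difference changes by 0.9 kcal/mol at most; 467 pairs can be ranked at M06-2X/def2-TZVP, and at ωB97M-V/def2-TZVP the ranking is unchanged in 461, reversed in none and lost, as too close, in 6; this pair was itself counted. In the case of one more pair from this class, take the difference as it stands at M06-2X/def2-TZVP and use that value at ωB97M-V/def2-TZVP: eight pairs out of ten stay within 0.9 kcal/mol; in 461 of the 467 ranked pairs the lower member stays the same; one reaction energy alone shifts by 5.4 kcal/mol in the median, at least double the 0.3 kcal/mol of a difference; the counts compare one setting with the other and give no verdict on either level. For this pair the rule is off by 1.6 kcal/mol, a miss outside the 0.9 kcal/mol that covers eight pairs in ten; and the phenyl member keeps the lower reaction energy from M06-2X/def2-TZVP to ωB97M-V/def2-TZVP.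

How often such an estimate holds was counted on some computed cases of the class; for further cases it may hold less often.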